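Look at the reaction as drawn, `C[C:3](c1ccccc1)=[CH2:9].FC(F)(F)[C:7](=[O:4])[O:10][OH:6]>>C[C@:3]1(c2ccccc2)[CH2:9][O:6]1.FC(F)(F)[C:7]([OH:4])=[O:10]`, and start with the groups around the reacting atoms. C3 carries a methyl group and a phenyl group, and it is double-bonded to C9, a bare methylene end. On the other molecule, C7 carries a trifluoromethyl group and the carbonyl oxygen O4, and it is joined through O10 to O6, which bears H6.

What has to change? Read across the arrow: C9-O6 and C3-O6 form, and O6-O10 breaks. O6-H6 breaks and H6-O4 forms. C9-C3 drops to a single bond, C7-O4 drops to a single bond, and O10-C7 rises to a double bond. The new ring in the product has three atoms: two carbons and one oxygen. As drawn, from left to right, this step is an epoxidation of an alkene by a peracid (the Prilezhaev reaction).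

Now the open questions. How high is the climb to the saddle point of this step? And when somebody quotes "the barrier", which number do they mean? A single saddle point can carry several correct numbers, and you will meet them one at a time.

You need a convention to begin with: the level here is ωB97M-V/def2-TZVP//B3LYP-D3(BJ)/def2-SVP in the gas phase and the kind of energy electronic energy, save where another is named; a barrier is measured from the separated molecules. On that footing the calculation gives a 15.0 kcal/mol barrier at ωB97M-V/def2-TZVP//B3LYP-D3(BJ)/def2-SVP in the gas phase, in electronic energy, above the separated molecules.

What happens when you change the kind of energy? Take the zero-point energy as the next rung. Here you find a 14.8 kcal/mol barrier at ωB97M-V/def2-TZVP//B3LYP-D3(BJ)/def2-SVP in the gas phase, in electronic energy with zero-point energy, above the separated molecules.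

The enthalpy of activation is the difference in enthalpy, the heat content at constant pressure, between the saddle point and the separated molecules. For this saddle point you get a 15.0 kcal/mol barrier at ωB97M-V/def2-TZVP//B3LYP-D3(BJ)/def2-SVP in the gas phase, in enthalpy, above the separated molecules.

Free energy is the next kind, and the computed value is a 24.8 kcal/mol barrier at ωB97M-V/def2-TZVP//B3LYP-D3(BJ)/def2-SVP in the gas phase, in free energy (harmonic, 1 atm), above the separated molecules. What does another treatment of the low modes do? It comes out as a 27.4 kcal/mol barrier at ωB97M-V/def2-TZVP//B3LYP-D3(BJ)/def2-SVP in the gas phase, in free energy (low modes after Grimme, 1 atm), above the separated molecules.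

And the standard state? Go back to the harmonic modes, change the standard state, and you have a 22.9 kcal/mol barrier at ωB97M-V/def2-TZVP//B3LYP-D3(BJ)/def2-SVP in the gas phase, in free energy (harmonic, 1 M), above the separated molecules. Keep the Grimme treatment through the same change, and you arrive at a 25.5 kcal/mol barrier at ωB97M-V/def2-TZVP//B3LYP-D3(BJ)/def2-SVP in the gas phase, in free energy (low modes after Grimme, 1 M), above the separated molecules.

Now hold the geometries still and change the level instead. What do the four levels give side by side? The barrier in electronic energy above the separated molecules in the gas phase, always with the saddle point and the minima on both sides as optimised at B3LYP-D3(BJ)/def2-SVP, comes to 4.1 kcal/mol at B3LYP-D3(BJ)/def2-SVP, 2.3 kcal/mol at B3LYP-D3(BJ)/6-31G(d), 14.0 kcal/mol at ωB97X-D/def2-SVP and 15.0 kcal/mol at ωB97M-V/def2-TZVP.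

How far does each new level move from the level of the geometry? Take the two cases in turn. From B3LYP-D3(BJ)/def2-SVP to B3LYP-D3(BJ)/6-31G(d)//B3LYP-D3(BJ)/def2-SVP the barrier, counted from the separated molecules, falls by 1.8 kcal/mol; both barriers are in electronic energy in the gas phase. In the second case, from B3LYP-D3(BJ)/def2-SVP to ωB97X-D/def2-SVP//B3LYP-D3(BJ)/def2-SVP the barrier, counted from the separated molecules, rises by 9.9 kcal/mol; both barriers are in electronic energy in the gas phase.

Where does the step lead?

The step has a -58.9 kcal/mol reaction energy at ωB97M-V/def2-TZVP//B3LYP-D3(BJ)/def2-SVP in the gas phase, in electronic energy, between the minima at the two ends of the path.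

The same step shows a -58.2 kcal/mol reaction energy at B3LYP-D3(BJ)/def2-SVP in the gas phase, in electronic energy, between the minima at the two ends of the path.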